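`Clc1cccc(S[C:7]([O:4][CH2:3][CH:9]=[CH2:6])=[S:8])c1`

Start with the ring of six atoms in which the bonds change: S8, C7, O4, C3, C9, C6, and back to S8. Here is the reaction as drawn, so that you can trace that ring for yourself: `Clc1cccc(S[C:7]([O:4][CH2:3][CH:9]=[CH2:6])=[S:8])c1>>Clc1cccc(S[C:7](=[O:4])[S:8][CH2:6][CH:9]=[CH2:3])c1`

As drawn, from left to right, this step is a concerted [3,3] rearrangement of an O-allylic thiono compound to the S-allylic thiolo compound.

What has to happen? Follow the labels around the ring. S8-C6 forms and O4-C3 breaks. C7-O4 rises to a double bond, while S8-C7 drops to a single bond. In the three-carbon chain, C3-C9 rises to a double bond and C9-C6 drops to a single bond. What sits next to the reacting atoms? C7 also carries a second sulfur atom, outside the ring, and that sulfur bears a benzene ring with a chlorine meta to it.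

Before we go on, one convention: by bond order is meant the Wiberg bond order in the IAO basis, by charge the IAO charge, at B3LYP-D3(BJ)/def2-SVP. Now you have questions to put. How long are the two key bonds at the saddle point? Which of them has come further? What happens to the charge on O4 as it lets go of C3? And how high is the climb?

Take the geometry. The transition state has a chair-shaped ring, with 2.64 Å for S8-C6 and 1.91 Å for O4-C3 at the transition state. Set those beside an O4-C3 distance of 1.44 Å at the reactant end of the path and an S8-C6 distance of 1.84 Å at the product end of the path. In bond orders, the calculation has an S8-C6 bond order of 0.27 at the transition state and an O4-C3 bond order of 0.42. How far is that along each bond's own change? S8-C6 has made 27% of its change in bond order, and O4-C3 has made 54% of its change in bond order. And the sequence? Along the path S8-C6 lags behind O4-C3. Around C7, the optimised structure has a C7-O4 bond order of 1.42 at the transition state and an S8-C7 bond order of 1.43.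

What about O4? You can compare O4 with a charge of -0.28 e at the reactant end of the path with O4 with a charge of -0.38 e at the transition state.

Where does this saddle point lie between reactant and product? This is a central transition state, and the two forming and breaking bonds have made 41% of their change in bond order on average at the transition state. Does anything interrupt the journey? The path has a single stage.

Now to energies, and here is how to take them: read every energy as electronic energy at ωB97M-V/def2-TZVP on geometries from B3LYP-D3(BJ)/def2-SVP in the gas phase unless the sentence names something else, and every barrier as measured from the reactant at its lowest located minimum. How high is the climb, then? The calculation gives a 30.7 kcal/mol barrier in electronic energy above the reactant at its lowest located minimum at ωB97M-V/def2-TZVP//B3LYP-D3(BJ)/def2-SVP in the gas phase. And where does the step end? You finish with a reaction energy in electronic energy between the reactant and the product, each at its lowest located minimum at ωB97M-V/def2-TZVP//B3LYP-D3(BJ)/def2-SVP in the gas phase that comes to -13.4 kcal/mol.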